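The step as drawn is `c1ccc([C:7]#[N+:5][S-:2])cc1.FC(F)(F)OC[C:1]#[CH:9]>>FC(F)(F)OC[c:1]1[c:7](-c2ccccc2)[n:5][s:2][cH:9]1`. C7 carries a phenyl ring and is bonded to N5, and N5 is bonded to S2. N5 bears a formal positive charge and S2 a formal negative one. In the other molecule, C9 is the terminal alkyne carbon with its hydrogen. C1, its neighbour, carries a methylene group, and that methylene is joined through oxygen to a trifluoromethyl group.

Two bonds form, C7-C1 and S2-C9. The product holds a five-membered ring, with the phenyl ring on C7 and the methylene group on C1. The step drawn here, read from left to right, is a 1,3-dipolar cycloaddition of a nitrile sulfide to an alkyne.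

How high is the barrier to this step, and which of the numbers attached to one saddle point deserves that name? A height needs a convention. What follows is electronic energy at ωB97M-V/def2-TZVP on geometries from B3LYP-D3(BJ)/def2-SVP in the gas phase, with each barrier counted from the separated molecules, wherever nothing else is named. On this convention the step carries a 9.7 kcal/mol barrier above the separated molecules, in electronic energy at ωB97M-V/def2-TZVP//B3LYP-D3(BJ)/def2-SVP in the gas phase.

From where is that height counted? The two molecules can be taken as separated, or as the complex they form, which is the minimum at the reactant end of the path. The same saddle point also carries a 17.4 kcal/mol barrier above the complex of the two partners, in electronic energy at ωB97M-V/def2-TZVP//B3LYP-D3(BJ)/def2-SVP in the gas phase.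

How far apart do the two zeros lie? Counted from the complex of the two partners the barrier in electronic energy at B3LYP-D3(BJ)/def2-SVP in the gas phase is 9.5 kcal/mol higher than counted from the separated molecules. One caution: in a basis of this size each partner borrows the other's basis functions once the two are close, which lowers the complex and the transition state by a few kcal/mol against the separated molecules (basis-set superposition).

What happens to the height when the structures stay as they are and only the method of the energy changes? Level after level on the same structures (the saddle point and the minima on both sides, from B3LYP-D3(BJ)/def2-SVP), the barrier in electronic energy above the separated molecules in the gas phase reads 6.1 kcal/mol at B3LYP-D3(BJ)/def2-SVP, 14.7 kcal/mol at B3LYP/6-31G(d), 7.4 kcal/mol at PBE0-D3(BJ)/def2-TZVP, 9.5 kcal/mol at ωB97X-D/def2-SVP and 9.7 kcal/mol at ωB97M-V/def2-TZVP.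

How far does each reading move from the level that supplied the geometries? First, set against B3LYP-D3(BJ)/def2-SVP, B3LYP/6-31G(d)//B3LYP-D3(BJ)/def2-SVP raises the barrier, counted from the separated molecules, by 8.6 kcal/mol; both barriers are in electronic energy in the gas phase. Next, set against B3LYP-D3(BJ)/def2-SVP, PBE0-D3(BJ)/def2-TZVP//B3LYP-D3(BJ)/def2-SVP raises the barrier, counted from the separated molecules, by 1.3 kcal/mol; both barriers are in electronic energy in the gas phase. Then, set against B3LYP-D3(BJ)/def2-SVP, ωB97X-D/def2-SVP//B3LYP-D3(BJ)/def2-SVP raises the barrier, counted from the separated molecules, by 3.4 kcal/mol; both barriers are in electronic energy in the gas phase.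

Where does the step lead? The step has a reaction energy of -79.6 kcal/mol between the minima at the two ends of the path, in electronic energy at ωB97M-V/def2-TZVP//B3LYP-D3(BJ)/def2-SVP in the gas phase. The path has a reaction energy of -70.8 kcal/mol between the minima at the two ends of the path, in electronic energy at B3LYP-D3(BJ)/def2-SVP in the gas phase.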